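Let us put both molecules on the board and read them as drawn. The first is `CC(C)(C)OC(=O)[CH:7]=[N+:8]=[N-:6]`. Its reacting chain runs C7, N8, N6: C7 bears one hydrogen and the tert-butyl ester group, N8 in the middle carries the formal positive charge, and the terminal N6 carries the formal negative charge. The second is `Cl[C:4]#[CH:5]`, an alkyne with chlorine on C4 and a hydrogen on C5.

Now the product, `CC(C)(C)OC(=O)[C@H:7]1[N:8]=[N:6][CH:5]=[C:4]1Cl`. We see a five-membered ring that holds two nitrogens and three carbons. The ester still sits on C7, the chlorine still sits on C4, and these two carbons are now neighbours.

Which bonds have to change? C7-C4 forms and N6-C5 forms, so two new bonds close the ring. C7-N8 drops to a single bond. The triple bond C4-C5 is drawn as a double bond in the product. Both formal charges are gone in the product. In the calculation the reacting atoms form a ring of five atoms at the transition state, with the ester carbonyl group s-trans to the C7-N8 bond.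

We have three questions for the board. How many stages does the path have? Where on it does the transition state lie, and how high? And where does each of the two new bonds reach the midpoint of its change?

We need two conventions to walk the path. For the energies, unless something else is named, an energy here is an electronic energy at B3LYP-D3(BJ)/def2-SVP in the gas phase, and a barrier is counted from the complex of the two partners. For the bonds, by bond order is meant the Wiberg bond order in the IAO basis.

We start at the reactant end and look at the two gaps between the partners, the carbon-carbon one and the nitrogen-carbon one. The computed path shows that at 1% of the stretch of the path in which the bonds change the electronic energy at B3LYP-D3(BJ)/def2-SVP in the gas phase is 11.6 kcal/mol above the complex of the two partners, with C7-C4 at 2.63 Å (bond order 0.06), N6-C5 at 2.54 Å (0.06).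

Next we look for the top of the profile. In the calculation, the transition state lies at 31% of the stretch of the path in which the bonds change. Judged by how far the bond changes have come, the transition state is early. The height of that point comes out as a barrier of 21.0 kcal/mol in electronic energy above the complex of the two partners at B3LYP-D3(BJ)/def2-SVP in the gas phase. A single-point energy on the same geometry yields a barrier of 23.3 kcal/mol in electronic energy above the complex of the two partners at ωB97M-V/def2-TZVP//B3LYP-D3(BJ)/def2-SVP in the gas phase.

On the number of stages, the path has a single stage.

Then the question of the two new bonds, each taken by itself. For the carbon-carbon bond, C7-C4 reaches half of its change at 44% of the stretch of the path in which the bonds change. For the nitrogen-carbon bond, N6-C5 reaches half of its change at 52% of that stretch.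

What remains is the product end, where we look at the same two distances again, now as ring bonds, and at the energy relative to our starting complex. There, at 97% of the stretch of the path in which the bonds change the electronic energy at B3LYP-D3(BJ)/def2-SVP in the gas phase is 36.0 kcal/mol below the complex of the two partners, with C7-C4 at 1.53 Å (bond order 0.97), N6-C5 at 1.57 Å (1.00).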